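The step under review is `[BH3-:8][NH3+:6].CC(=O)N(C)C[C:3](C)=[O:1]>>[BH2:8][NH2:6].CC(=O)N(C)C[C@H:3](C)[OH:1]`. On the boron side stands `[BH3-:8][NH3+:6]`, a single boron-nitrogen unit in which B8 bears three hydrogens, among them H8, and N6 bears three hydrogens, among them H6. As drawn, B8 carries a formal negative charge and N6 a formal positive charge. The partner is `CC(=O)N(C)C[C:3](C)=[O:1]`, which holds two carbonyl groups. The ketone carbonyl, made up of C3 and O1, is the one that reacts. C3 carries a methyl group and a methylene group, and the methylene group is joined to an amide nitrogen that bears a methyl group and an acetyl group. That amide nitrogen and its acetyl group keep every bond from one side of the arrow to the other.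

What must change to get from left to right? The two partners share no bond as drawn, and the drawing links them at two places. H8 ends on C3 and H6 ends on O1, so two bonds form and two break, all in the same step. The products are `[BH2:8][NH2:6]` and `CC(=O)N(C)C[C@H:3](C)[OH:1]`. In the first of these, boron and nitrogen each hold two hydrogens and carry no formal charge, and B8-N6 is drawn as a single bond on both sides of the arrow. The second is a secondary alcohol. Its C3 now holds four different groups: the methyl group, the methylene group, the former H8 and the oxygen O1, which bears the former H6. C3 is therefore a stereocentre, drawn in one configuration.

No structure was relaxed in a solvent: each number there rests on single points at the gas-phase geometries and is set against the gas phase; energies are electronic, at B3LYP-D3(BJ)/def2-SVP, the barrier counted from the complex of the two partners; 0.5 kcal/mol or less counts as about the same. The calculation finds a barrier of 15.0 kcal/mol in the gas phase for this step. Acetonitrile raises the barrier by 3.2 kcal/mol in the conductor-like model and raises it by 5.1 kcal/mol in SMD. Toluene raises the barrier by 1.8 kcal/mol in the conductor-like model and raises it by 2.3 kcal/mol in SMD. Acetonitrile leaves the barrier 1.4 kcal/mol above where toluene leaves it, both in the conductor-like model. By charge is meant the IAO charge. The named atoms are, as drawn, the ketone carbon C3 and its oxygen O1, the boron B8 and the nitrogen N6, and the hydrogens H8 and H6; at them H6-O1 and H8-C3 form, H6-N6 and B8-H8 break, and C3-O1 drops to a single bond. Signs aside, the named atoms bear 0.17 e less charge at the transition state than at the reactant end of the path. Of every 100 steps computed alike whose named atoms bear over 0.10 e less charge, signs aside, at the transition state, acetonitrile in the conductor-like model lowers the barrier in 31, leaves it about the same in 36 and raises it in 33: this step is one of the 33 with the higher barrier; in SMD acetonitrile raises this step's barrier.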